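I start with what the forecaster could see. It had the two drawn structures, the list of bonds that change, and the question asked. It had no number from any calculation.

I look at the reactant myself: `C[O:4][NH:6][C@H:8](C)[O:2]C`. C8 carries a methyl group, a methoxy oxygen O2 and the nitrogen N6. N6 carries the other methoxy oxygen, O4. I move to the product: `C[O:4][C@H:8](C)[NH:6][O:2]C`. Now O4 sits on C8 and O2 sits on N6. The bookkeeping is simple. C8-O2 breaks. N6-O4 breaks. N6-O2 forms. C8-O4 forms. The four reacting atoms make a ring of four atoms at the transition state.

Now the forecaster's line of thought. The forecaster reasoned that the two migrating groups are both methoxy groups, so that the two ends of the path should be the same compound. It reasoned that such a path would be symmetric about its midpoint, so that the transition state should be central. The forecaster pictured both oxygens bridging carbon and nitrogen in a four-center arrangement. It thought that orbital overlap would be poor in such a geometry, and that the saturated carbon could offer no lone pair to help. The forecaster judged that the nitrogen lone pair and the methyl group on C8 would give only slight help. The forecaster concluded that the barrier should lie where forbidden-like four-center exchanges lie. For the lengths, the forecaster assumed ordinary single bonds as the starting point. It expected each partly broken bond to be stretched beyond that, and it expected the carbon-oxygen contact to be the longer of the two kinds.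

I turn to the geometry. I take the forming nitrogen-oxygen contact as my opening question. The optimised saddle point has N6-O2 measuring 1.93 Å at the transition state, and the forecast of 1.90 Å for N6-O2 was 0.03 Å too short, which counts as a hit. Next I ask about the carbon-oxygen bond that is given up. It begins as C8-O2 measuring 1.41 Å at the reactant end of the path. At the saddle point I find C8-O2 measuring 1.89 Å at the transition state. The forecast of 1.96 Å for C8-O2 was 0.07 Å too long, which counts as a hit. The other two contacts complete the ring: C8-O4 measuring 1.93 Å and N6-O4 measuring 1.95 Å. The guess that the carbon-oxygen contact would be the longer kind does not hold: the breaking C8-O2 is shorter than the breaking N6-O4.

How far has each bond come? I need a convention: by bond order is meant the Wiberg bond order in the IAO basis, by charge the IAO charge, at B3LYP-D3(BJ)/def2-SVP. For the two breaking bonds, N6-O4 has made 60% of its change in bond order at the transition state, and C8-O2 has made 62% of its change in bond order. For the two forming bonds, N6-O2 has made 40% of its change in bond order, and C8-O4 has made 33% of its change in bond order. Across the ring, the four forming and breaking bonds have made 49% of their change in bond order on average. On where the saddle point lies, the blind forecast that the transition state would be central holds: the transition state is central.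

Now the energies. I fix the convention: energies are given in electronic energy at ωB97M-V/def2-TZVP//B3LYP-D3(BJ)/def2-SVP in the gas phase, unless something else is named, and a barrier is counted from the minimum at the reactant end of the path. The two ends of the path are separated by a -3.1 kcal/mol reaction energy in electronic energy between the minima at the two ends of the path at ωB97M-V/def2-TZVP//B3LYP-D3(BJ)/def2-SVP in the gas phase. The climb comes out as a 78.8 kcal/mol barrier in electronic energy above the minimum at the reactant end of the path at ωB97M-V/def2-TZVP//B3LYP-D3(BJ)/def2-SVP in the gas phase. The blind forecast of 58.0 kcal/mol for the barrier in electronic energy above the minimum at the reactant end of the path at ωB97M-V/def2-TZVP//B3LYP-D3(BJ)/def2-SVP in the gas phase was 20.8 kcal/mol too low.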